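`COC(=O)[C:5](C#N)=[N+:7]=[N-:8].C/[N:6]=[CH:1]/CC(F)F`

Ester and cyano groups sit on one carbon, C5, in the reaction drawn as `COC(=O)[C:5](C#N)=[N+:7]=[N-:8].C/[N:6]=[CH:1]/CC(F)F>>COC(=O)[C@:5]1(C#N)[N:7]=[N:8][N:6](C)[C@@H:1]1CC(F)F`. That carbon carries no hydrogen. Its third link, drawn as a double bond, runs to N7, which bears a formal positive charge, and N7 is joined in turn to the terminal N8, which bears a formal negative charge. The ester is a methyl ester, attached to C5 through its carbonyl carbon. In the second molecule a double bond joins C1 to N6. N6 carries a methyl group, while C1 carries one hydrogen and a methylene carbon, and that methylene carbon bears a difluoromethyl group. The step drawn here, read from left to right, is a 1,3-dipolar cycloaddition of a diazo compound to an imine. The three atoms C5, N7 and N8 of the diazo compound meet the two atoms C1 and N6 of the imine. Two bonds form: C5-C1 joins the two carbons, and N8-N6 joins the terminal nitrogen to the imine nitrogen. C5-N7 drops to a single bond, and C1-N6 drops to a single bond. The link between N7 and N8 is drawn as a double bond on both sides of the reaction. At the saddle point the reacting atoms form a ring of five atoms, with the ester carbonyl group s-cis to the C5-N7 bond. The product has a new five-membered ring, closed by the two new bonds, and N7 and N8 no longer bear formal charges. As drawn, C5 and C1 are now stereocentres. Barriers from the separated molecules, in electronic energy, in the gas phase, on geometries optimised at B3LYP-D3(BJ)/def2-SVP. Between B3LYP-D3(BJ)/def2-SVP and ωB97M-V/def2-TZVP this step's barrier moves by +4.2 kcal/mol: from 20.4 kcal/mol to 24.6 kcal/mol. The class's own record, 54 steps computed alike: a median move of +3.2 kcal/mol, eight of ten from +2.0 kcal/mol to +4.2 kcal/mol: this step lies at the upper edge of that span. For a next step of this class computed alike: add the class's median to the barrier at B3LYP-D3(BJ)/def2-SVP and allow for 1.2 kcal/mol: in eight of ten or more of these steps the sum lay that near the barrier at ωB97M-V/def2-TZVP. This step's own sum, 23.6 kcal/mol, misses its barrier at ωB97M-V/def2-TZVP by 1.0 kcal/mol: within the allowance; with nothing added the two barriers lie 4.2 kcal/mol apart; this step is itself among the 54 steps counted.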